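The reaction as drawn: `n1[c:8]([O-:5])c(-c2cnccc2)cc2ccccc21.Fc1ccc([CH2:9][Br:2])cc1>>c1c2ccccc2n[c:8]([O:5][CH2:9]c2ccc(cc2)F)c1-c1cnccc1.[Br-:2]`

The forecaster thought first of O5 attacking C9 from the side opposite the bromine.

The drawing shows a substitution of halide by an aryloxide.

How willing is the anion? The forecaster reasoned that its charge should spread from O5 onto the ring nitrogen and the fused rings. The neighbouring pyridyl ring was thought to add an inductive pull. The anion should therefore react less readily than a simple alkoxide and about as readily as a phenoxide. The forecaster concluded that the barrier should be a real one, not the very small one of a hard localized anion.

What does the benzylic carbon add? The forecaster argued that the aromatic ring on C9 should stabilize the transition state. The para fluorine was thought to change little. Bromide should leave well, and the step should release energy. The forecaster judged that the anion's reluctance and this help should together fix the barrier.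

How long should the two changing bonds be at the transition state? The release of energy should make the transition state early, but the forecaster thought benzylic substitutions tend to be loose. The forecaster expected C9-Br2 to stretch beyond its length in the reactant. It also expected O5-C9 to stay long, well above its length in the product.

How large is the barrier? The origin of energies and coordinates is OrbMol v2, a neural network potential. Numbers mean gas-phase free energy (1 atm, 298 K, low modes after Grimme), counted from the two partners' complex, if nothing else is said. The step comes out with a 14.8 kcal/mol barrier. The blind forecast of 11.0 kcal/mol for the barrier proved 3.8 kcal/mol too low. The barrier belongs to one initial conformer.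

What does the transition state look like? The calculation reports O5-C9-Br2 at 167° at the saddle.

How much bonding is present there? GFN2-xTB supplied both the charges and the Wiberg bond orders. Computed values are O5-C9 with a bond order of 0.30 at the saddle point and C9-Br2 with a bond order of 0.47, beside O5-C8 with a bond order of 1.35.

What of the distance between O5 and C9? The calculation yields O5-C9 measuring 1.44 Å at the path's product end. Set beside it stands an O5-C9 distance of 2.03 Å at the transition state. The forecast of 2.05 Å for O5-C9 proved 0.02 Å too long.

And the bond to bromine? The computed geometry has C9-Br2 measuring 1.98 Å at the reactant end of the path. Next to it comes a C9-Br2 distance of 2.50 Å at the saddle point. The guess of 2.33 Å for C9-Br2 proved 0.17 Å too short. The potential aims to copy ωB97M-V with def2-TZVPD.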